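`[H]/[N:2]=[CH:5]/[C:1](C)=[CH:3]/N.[H][H]`

The question is how high the barrier lies when dihydrogen adds to the two ends of the chain N2, C5, C1, C3 in `[H]/[N:2]=[CH:5]/[C:1](C)=[CH:3]/N`, and what the transition state looks like.

The forecaster saw no number of the calculation; it had the two structures, the bonds that change, the level and the medium. Dihydrogen adds here to a chain of four atoms. Partner A is `[H][H]`, which bears Ha and Hb, and partner B is `[H]/[N:2]=[CH:5]/[C:1](C)=[CH:3]/N`, which bears C1, N2, C3 and C5. In partner B, N2 is double-bonded to C5, C5 is singly bonded to C1, and C1 is double-bonded to C3. C1 bears a methyl group and C3 bears an amino group. Ha goes to C3 and Hb goes to N2. As drawn, C3-Ha and N2-Hb form and Hb-Ha breaks. N2-C5 drops to a single bond, C1-C5 rises to a double bond and C3-C1 drops to a single bond.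

The forecaster reasoned that Hb-Ha would have to stretch a long way while the new bonds to N2 and C3 were still weak. It thought that this stretching would cost much energy. The amino group on C3 should push electron density along the chain toward N2. The forecaster argued that this polarization would make the climb cheaper than in an unsubstituted chain. The methyl group on C1 should give a small further help to the new double bond. The forecaster judged the barrier from these points and fixed a figure. At the transition state Hb-Ha should be strongly stretched, and N2-Hb should still be clearly longer than a finished bond. The forecaster guessed a length for each. The transition state should then sit midway along the path, since the old bond would be stretched and both new bonds partly formed.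

Take the energy to begin with. What follows is electronic energy at ωB97M-V/def2-TZVP on geometries from B3LYP-D3(BJ)/def2-SVP in the gas phase wherever nothing else is named, with each barrier counted from the separated molecules. Reaching the transition state asks something of each partner. In the calculation, the first cost is an electronic distortion energy of partner A of 15.7 kcal/mol at B3LYP-D3(BJ)/def2-SVP in the gas phase. The second cost is an electronic distortion energy of partner B of 17.8 kcal/mol at B3LYP-D3(BJ)/def2-SVP in the gas phase. Set against these stands an electronic interaction energy of -8.6 kcal/mol between the two distorted partners at the transition state at B3LYP-D3(BJ)/def2-SVP in the gas phase. The 15.7 kcal/mol of electronic energy to distort partner A, the 17.8 kcal/mol of electronic energy to distort partner B and the electronic interaction energy of -8.6 kcal/mol between them add up to the barrier of 24.9 kcal/mol in electronic energy above the separated molecules at B3LYP-D3(BJ)/def2-SVP in the gas phase. For the height of the step the calculation gives a barrier in electronic energy above the separated molecules at ωB97M-V/def2-TZVP//B3LYP-D3(BJ)/def2-SVP in the gas phase that comes to 30.9 kcal/mol. The blind forecast of 34.0 kcal/mol for the barrier in electronic energy above the separated molecules at ωB97M-V/def2-TZVP//B3LYP-D3(BJ)/def2-SVP in the gas phase was 3.1 kcal/mol too high.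

Now the geometry, beginning with the bond that breaks. Partner A starts with an Hb-Ha distance of 0.77 Å at the reactant end of the path. The optimised structure then has an Hb-Ha distance of 1.01 Å at the transition state. The forecast of 1.02 Å for Hb-Ha was 0.01 Å too long, which counts as a hit.

The new bond to nitrogen comes next. The product holds an N2-Hb distance of 1.01 Å at the product end of the path. The computed saddle structure holds an N2-Hb distance of 1.30 Å at the transition state. The forecast of 1.30 Å for N2-Hb was exactly right, which counts as a hit. The new bond to carbon stands at a C3-Ha distance of 1.83 Å, and the product has a C3-Ha distance of 1.11 Å at the product end of the path.

The electronic side remains. Bond orders are Wiberg bond orders in the IAO basis and charges are IAO charges, at B3LYP-D3(BJ)/def2-SVP. The three bonds to hydrogen show Hb-Ha with a bond order of 0.45 at the transition state, N2-Hb with a bond order of 0.47 and C3-Ha with a bond order of 0.28. Along the chain, the same structure has N2-C5 with a bond order of 1.46, C1-C5 with a bond order of 1.42 and C3-C1 with a bond order of 1.32. The two hydrogens begin with -0.05 e on Ha at the reactant end of the path and 0.02 e on Hb. They go on to -0.19 e on Ha at the transition state and 0.14 e on Hb. Between the partners, partner A has taken up 0.05 e of charge at the transition state, and partner B has given up 0.05 e of charge at the transition state.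

What remains is the position of the transition state on the path. For the bond that breaks, Hb-Ha has covered 54% of the way to its product bond order at the transition state. For the new bond to nitrogen, N2-Hb has covered 50% of the way to its product bond order. For the new bond to carbon, C3-Ha has covered 30% of the way to its product bond order. The three forming and breaking bonds have made 45% of their change in bond order on average. Along the path the bonds change in one stage. The blind forecast that the transition state would be central holds: this is a central transition state.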